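The bonds at issue in `O=[C:7]=[C:6](F)F.COCC[C:9]#[CH:1]>>COCC[C:9]1=[CH:1][C:7](=O)[C:6]1(F)F` are two new carbon-carbon bonds, C6-C9 and C7-C1, and two existing bonds that are drawn with a different multiplicity on the two sides. As drawn, from left to right, this step is a [2+2] cycloaddition of a ketene with an alkyne to a cyclobutenone. In the ketene `O=[C:7]=[C:6](F)F`, C7 carries the oxygen atom and is doubly bonded to C6, which carries both fluorine atoms. The other reactant, `[CH:1]#[C:9]CCOC`, is an alkyne: C1 is its terminal carbon and bears a hydrogen atom, and C9 bears the chain of two methylene groups that ends in the methoxy group. As drawn, C6-C7 drops to a single bond in the ring. C1-C9 is drawn triple in the alkyne and double in the ring. The carbon-oxygen double bond at C7 is drawn alike on both sides, and the methoxy chain is drawn alike as well. The drawing pairs C6 with C9 and C7 with C1, so the ketene carbons and the alkyne carbons close up into one ring. The product `COCCC1=CC(=O)C1(F)F` contains a four-membered ring. In it, the two fluorine atoms share one ring carbon, the ketone carbon is its neighbour, and the chain is attached to a carbon of the ring double bond.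

How the two new bonds arise is left open by the drawing; the path has to tell. By bond order is meant the Wiberg bond order in the IAO basis. Energies are given in electronic energy at B3LYP-D3(BJ)/def2-SVP in the gas phase and a barrier is counted from the complex of the two partners, unless something else is named. Where on the path does the transition state lie? The transition state lies at 16% of the stretch of the path in which the bonds change. How far have the two forming bonds come at that saddle point? The two forming bonds have made 19% of their change in bond order at the transition state, on average: by that measure (under 40% early, over 60% late) it is early; where it lies on the way, in per cent of the stretch, is another measure. The atoms to look at there are C7 and C1 on the one hand, C6 and C9 on the other. 16% of the way along the stretch of the path in which the bonds change, the electronic energy at B3LYP-D3(BJ)/def2-SVP in the gas phase lies 5.1 kcal/mol above the complex of the two partners; C6-C9 measures 2.81 Å (bond order 0.07), C7-C1 measures 2.00 Å (0.33). For this step the calculation arrives at a 5.1 kcal/mol barrier in electronic energy above the complex of the two partners at B3LYP-D3(BJ)/def2-SVP in the gas phase. Recomputed on the same structures, the step has an 8.2 kcal/mol barrier in electronic energy above the complex of the two partners at ωB97M-V/def2-TZVP//B3LYP-D3(BJ)/def2-SVP in the gas phase.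

Do C6-C9 and C7-C1 change together, or one after the other? Along the path C6-C9 lags behind C7-C1. Reading each bond on its own, C7-C1 is half changed at 23% of the stretch of the path in which the bonds change, and C6-C9 is half changed at 65% of that stretch. The path runs in two stages through a single transition state, with no minimum between them. Then C6-C9 and C7-C1 are the bonds to inspect again. 98% of the way along the stretch of the path in which the bonds change, the electronic energy at B3LYP-D3(BJ)/def2-SVP in the gas phase lies 39.1 kcal/mol below the complex of the two partners; C6-C9 measures 1.68 Å (bond order 0.87), C7-C1 measures 1.48 Å (1.02). The path goes on beyond the point at 98% of that stretch: the energy there is still 30.4 kcal/mol above the minimum at the product end of the path. The calculation gives a reaction energy that comes to -69.5 kcal/mol in electronic energy between the minima at the two ends of the path at B3LYP-D3(BJ)/def2-SVP in the gas phase.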